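We start with the groups beside each turning bond, and on the board we draw `Cc1ccc[c:9](-[c:7]2nc(C(=O)O)[c:3](-[c:2]3cccc(Cl)c3)[n:1]2-[c:5]2[cH:6]c(Cl)cc[c:8]2C)c1`, compound P, in which N1-C5 joins an imidazole ring to a benzene ring. Around N1-C5 of compound P, C3 bears an aryl ring, C7 bears an aryl ring, C6 bears a hydrogen and C8 bears a methyl group. Further out, the imidazole carries a carboxylic acid on the carbon between C3 and its other nitrogen, C2 sits in a chlorophenyl ring, C9 sits in a methylphenyl ring, and the benzene ring at C5 has a chlorine on the carbon next to C6. Both geometries and energies rest on OrbMol v2, a neural network potential. Now we add `Cc1cc[c:15]([CH3:14])[c:13](-[c:17]2[n:10]c(NC(=O)c3ccc(S(=O)(=O)N4CCCCC4)cc3)s[c:12]2-[c:11]2ccccc2)[cH:16]1`, compound Q, in which C13-C17 joins a benzene ring to a thiazole ring. Of the four atoms beside the axis of compound Q, C16 bears a hydrogen, C15 bears a methyl group, N10 is bare and C12 bears an aryl ring. The sulfur of the thiazole ring sits on C12, and the carbon beside that sulfur carries an amide nitrogen; the amide leads to a benzene ring with a sulfonyl group on a piperidine ring. The benzene ring at C13 has another methyl group, on the carbon next to C16. The step, each time, is a biaryl-type turn through the plane. We finish the row with `COc1c[cH:20][c:24](-[c:21]2[c:18]([CH3:19])c(C(=O)O)n[n:25]2-[c:23]2ccc(Cl)cc2)[c:22](OC)c1`, compound R, in which C21-C24 joins a pyrazole ring to a benzene ring. Around C21-C24 of compound R, C18 bears a methyl group, N25 bears an aryl ring, C22 bears a methoxy group and C20 bears a hydrogen. A further methoxy group sits opposite C24 in that benzene ring, the pyrazole carries a carboxylic acid on the carbon next to C18, and the aryl ring on N25 has a chlorine opposite C23. How do the barriers rank once each ring pair goes through its turn? We keep our eye on the named atoms that meet along each path, and we walk the paths in the order we drew them. In the flat form of compound P C7 lines up with C6, and C3 with C8. In the form it leaves the angle between the two ring planes of compound P is about 70°, at the transition state 12°, in the form it reaches about 80°. At the saddle point, where C7 of compound P meets C6, C9···H6 is down to 2.14 Å. C3-C2 of compound P turns as well on the way. We move our marker to the next drawing. In the flat form of compound Q C15 lines up with N10, and C16 with C12. The twist of one ring against the other of compound Q is about 55° in the form it leaves, 0° at the transition state and about 55° in the form it reaches. Where C15 of compound Q passes N10, the nearest approach is H14···N10 at 2.54 Å. The group joined through C12-C11 of compound Q turns as well. The potential was fitted to ωB97M-V with def2-TZVPD. We move the marker once again, to the pyrazole. At the transition state C18 of compound R faces C20 and N25 faces C22. In the form it leaves the angle between the two ring planes of compound R is about 55°, at the saddle point 5°, in the form it reaches about 60°. Where C18 of compound R passes C20, the nearest approach is H19···H20 at 1.99 Å. A turn about N25-C23 of compound R comes with the motion. Values are gas-phase electronic energy, measured from the first minimum. We now write a climb of 6.6 kcal/mol to the saddle point for compound Q beside a 17.5 kcal/mol barrier for compound R. At the end of the row we enter a saddle point 30.7 kcal/mol above the start for compound P. A single starting conformer stands behind each barrier. We check the far end of each path as well. The end of compound P lies at 0.6 kcal/mol against the start, which counts as level. A single way over the top was found per molecule, and others may exist. The end of compound Q lies at 0.1 kcal/mol against the start, which counts as level. These molecules differ in more than the groups beside the axis. The end minus the start of compound R is 0.1 kcal/mol, too little to call one the lower. The barriers rise in the order compound Q, compound R, compound P.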